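Start at the reactant end of the path, where no bond has begun to change: `COC[C:1](COC/[CH:3]=[CH:7]/[CH:5]=[CH2:6])=[CH2:4]>>COC[C@:1]12COC[C@H:3]1[CH:7]=[CH:5][CH2:6][CH2:4]2`. As drawn, from left to right, this step is an intramolecular Diels-Alder reaction.

Note to self: read the reactant along its chain. C3, C7, C5 and C6 make up the diene, with double bonds C7-C3 and C6-C5 joined through the single bond C5-C7. C6 is an unsubstituted methylene end. C7 and C5 each carry one hydrogen and nothing else. C3 carries one hydrogen and the start of the tether, a methylene group bound to the ether oxygen. From that oxygen a second methylene group runs on to C1. C1 and C4 are the alkene, and its double bond is C4-C1. C4 is again an unsubstituted methylene end. C1 has no hydrogen: beyond the tether it carries a methoxymethyl group, whose methylene stands on C1 and whose oxygen bears a methyl group. So the ends of the tether are C3 and C1, with three atoms between them: methylene, oxygen, methylene.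

Now the changes. C6-C4 forms, joining the two methylene ends. C3-C1 forms, joining the two tethered carbons. Those are the two new bonds, and nothing breaks outright. C5-C7 rises to a double bond. C6-C5, C7-C3 and C4-C1 each drop to a single bond.

The product `COC[C@@:1]12[CH2:4][CH2:6][CH:5]=[CH:7][C@@H:3]1COC2` is bicyclic. It holds a six-membered carbon ring and a five-membered ring with one oxygen, and the two rings share one bond. That shared bond is C3-C1. Walking round the carbon ring from C1 gives C3, C7, C5, C6, C4 and back to C1, and its one double bond is C5-C7. Walking round the other ring from C1 gives methylene, oxygen, methylene, C3. C1 is now a quaternary ring-fusion carbon that still carries the methoxymethyl group, and C3 is the ring-fusion carbon with one hydrogen. Both are stereocentres as drawn. No bond to the tether's oxygen changes.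

Counted from the minimum at the reactant end of the path, the energies are electronic, at B3LYP-D3(BJ)/def2-SVP in the gas phase; how far a bond has come is measured by the share made of its change in Wiberg bond order from end to end of the path. This step's barrier is 17.5 kcal/mol and its reaction energy -37.7 kcal/mol. The saddle point in numbers: C6-C4 2.19 Å (bond order 0.40) and C3-C1 2.32 Å (bond order 0.29). 35%: so far, on the mean, the two forming bonds have come at the saddle point; over 166 steps of the class, computed alike, the median is 35%, and the middle eight tenths run from 33% to 38%: this step lies inside that span. Up to a reaction energy of -36.3 kcal/mol, their median, these steps make up the more downhill half, with saddle points at a median of 34%; the other half at 37%: in this class the bonds have come less far at the saddle points of the more downhill steps; this step is of the more downhill half. Three classes, computed alike and ordered by their median reaction energies, each with that median and, behind it, the median of how far the bonds have come at its saddle points: this step's own class, 166 steps: -36.3 kcal/mol, 35%; 94 steps of the kind a six-electron ring closure of a dienylketene to a cyclohexa-2,4-dienone: -28.2 kcal/mol, 28%; 32 steps of the kind a [2+2] cycloreversion of a cyclobutanone to a ketene and an alkene: +22.7 kcal/mol, 52%. Within 3 points of the median of this step's class: there lie eight of ten or more of its steps, and so much a next step of the class has to allow for; less far the more downhill that next step is.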